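`C[N+:6](=[CH2:1])[N-:7]C(=O)C(F)(F)F.C/[CH:3]=[CH:8]\[N+](=O)[O-]>>C[N:6]1[CH2:1][C@@H:3](C)[C@@H:8]([N+](=O)[O-])[N:7]1C(=O)C(F)(F)F`

`C[N+:6](=[CH2:1])[N-:7]C(=O)C(F)(F)F.C/[CH:3]=[CH:8]\C=O>>C[N:6]1[CH2:1][C@@H:3](C)[C@@H:8](C=O)[N:7]1C(=O)C(F)(F)F`

The pair shown is made of two reactions of a single class: from left to right as drawn, a 1,3-dipolar cycloaddition of an azomethine imine to an alkene each time.

One change between the two structures: the group on C8 is a nitro group in the nitro member and a formyl group in the formyl member. The rest of the drawing is common to both, so I describe it once. The left-hand side is two separate molecules. In the azomethine imine, C1 is a methylene end double-bonded to N6. N6 carries a methyl group and a formal positive charge and is bonded to N7, which carries a formal negative charge and a trifluoroacetyl group. In the alkene, C3 and C8 are joined by a double bond, with a methyl group on C3 and the changed group on C8. The right-hand side is one molecule with a five-membered ring made of N6, C1, C3, C8 and N7. Two bonds form: C1-C3 and N7-C8. C1-N6 drops to a single bond, and so does C3-C8. The formal charges on N6 and N7 are gone. Placement of the changed group: it sits directly on C8, an atom whose bonds change, on both sides of the arrow. The nitro member attaches through the group's nitrogen, the formyl member through the group's carbon. On the right-hand side, C8 is the ring carbon between N7 and C3, and it holds the new bond to N7.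

In the solvent model no structure is relaxed again: reactants and products stand as optimised in the gas phase; neither the kind of energy nor the level changes: each number is an electronic reaction energy at B3LYP-D3(BJ)/def2-SVP; lower means further towards the negative; at 1.0 kcal/mol or less apart, two reaction energies are too close to call; a reaction energy is, for both members, the difference between the separate, relaxed molecules of the two sides, left-hand side subtracted from right-hand side.

In the gas phase the nitro member shows a reaction energy of -45.2 kcal/mol, the formyl member one of -39.6 kcal/mol: the nitro member is lower in reaction energy by 5.6 kcal/mol.

Taken in a conductor-like polarizable continuum model of acetonitrile, the reaction energy is -39.6 kcal/mol in the nitro member's case and -35.7 kcal/mol in the formyl member's: a difference of 3.9 kcal/mol, and the nitro member lies lower.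

On paper, the formyl member's reaction forwards and the nitro member's backwards add up to an exchange, whose energy is the formyl member's reaction energy less the nitro member's.

Putting the conductor-like model of acetonitrile in place of the gas phase shifts the nitro member's reaction energy by +5.6 kcal/mol and the formyl member's by +3.9 kcal/mol; with its sign, the difference is +5.6 kcal/mol before and +3.9 kcal/mol after the change, 1.7 kcal/mol apart.

The count for this class covers 113 pairs built from 146 reactions: 1.0 kcal/mol is the median size of a difference's change, 4.2 kcal/mol that of a reaction energy's shift; in eight pairs out of ten the change is 1.7 kcal/mol or less; a lower member is named in the gas phase in 82 pairs; in the conductor-like model of acetonitrile that member stays lower in 71, gives way in 1, and the call is too close in 10; that count includes this pair.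

In the case of one more pair from this class, take the difference as it stands in the gas phase and use that value in the conductor-like model of acetonitrile: eight pairs out of ten stay within 1.7 kcal/mol; in 71 of the 82 ranked pairs the lower member stays the same; the 1.0 kcal/mol of a difference compares with 4.2 kcal/mol for a reaction energy on its own: at least double; whether the continuum model is right in itself, these counts do not say.

Carried over unchanged, this pair's difference would be off by 1.7 kcal/mol, within the 1.7 kcal/mol allowed; the nitro member stays the lower member, in the gas phase and in the conductor-like model of acetonitrile.

How often such an estimate holds was counted on some computed cases of the class; for further cases it may hold less often.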